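The forecaster had the drawn structures, the bonds that change, the level and the medium, and it had no number from the calculation. What lay before it was this: `c1(C(=O)[C:5](C/C(C(c2ccccc2)=O)=C\c2ccccc2)=[CH2:7])ccccc1.C[N:3](C)[CH2:2]>>C(c1ccccc1)(=O)[C:5]([CH2:7][CH2:2][N:3](C)C)C/C(C(c1ccccc1)=O)=C\c1ccccc1`. In the substrate, C7 is the methylene end of the double bond to C5, and C5 also bears a benzoyl group. In the dimethylaminomethyl radical, the radical carbon C2 sits on N3. The new bond is C7-C2, and C7-C5 drops to a single bond in the product radical.

The change drawn is an addition of a carbon radical at the methylene end of an alkene that bears a carbonyl group.

The forecaster reasoned that the dimethylaminomethyl radical would be strongly nucleophilic because the nitrogen lone pair would raise its singly occupied orbital. It reasoned that the benzoyl group on C5 would make the alkene a well-matched acceptor. The forecaster expected the product radical at C5 to be tertiary and delocalised into the ketone carbonyl, so the step should be strongly exothermic. It thought attack at the unsubstituted methylene end would meet almost no hindrance. Polar matching and strong exothermicity should give an early transition state with a very small intrinsic electronic barrier. The forecaster argued that attraction between the two partners would add to the barrier, and that tightening the soft modes between them would add a free energy penalty. The forecaster concluded that the forming bond C7-C2 would remain long because the transition state should be early.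

Gas-phase free energy (low modes treated after Grimme, 298 K, 1 atm) is meant, counted from the complex of the two partners. OrbMol v2 (a neural network potential) supplied structures and energies.

This addition has a barrier that comes to 5.3 kcal/mol. The blind forecast of 5.5 kcal/mol for the barrier lies 0.2 kcal/mol over the calculated value. Across the whole step, the calculation reports a reaction energy that comes to -20.2 kcal/mol from one end of the path to the other. Only one starting conformer and arrangement of the partners was followed.

Now the geometry, beginning with the bonds beside the new one. The double bond of the substrate shows C7-C5 of length 1.33 Å at the reactant end of the path, C7-C5 measuring 1.35 Å at the saddle and C7-C5 measuring 1.49 Å at the product end. On the nitrogen side, the optimised structures have N3-C2 measuring 1.38 Å at the reactant end of the path, N3-C2 measuring 1.37 Å at the saddle and N3-C2 measuring 1.45 Å in the path's last minimum. The new bond itself comes with C7-C2 at 1.55 Å at the path's product end and C7-C2 measuring 2.55 Å at the saddle. The guess of 2.42 Å for C7-C2 is 0.13 Å shorter than the calculated value. The potential imitates ωB97M-V with def2-TZVPD.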